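What changes when this dihydropyranone loses carbon dioxide, and how much should I allow for its barrier on a next step of the same class?

Start with the drawing and with what sits on each reacting atom: `C[C:8]1=[C:9](c2cccc(C(F)(F)F)c2)[CH2:3][C:4](=O)[O:6][CH2:7]1>>C[C:8]([C:9](c1cccc(C(F)(F)F)c1)=[CH2:3])=[CH2:7].O=[C:4]=[O:6]`.

As drawn, from left to right, this step is a retro-hetero-Diels-Alder loss of carbon dioxide from a 3,6-dihydro-2-pyranone to a diene.

The reactant has a six-membered ring of five carbons and one oxygen. C8 and C9 are joined by the ring's double bond. C8 carries a methyl group, and C9 carries a phenyl ring with a trifluoromethyl group at its meta position. C3 is a methylene group between C9 and the carbonyl carbon C4. C4 holds a doubly bonded oxygen outside the ring and is singly bonded to the ring oxygen O6. C4 and O6 belong to the ester group of the ring. C7 is a second methylene group, between O6 and C8.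

Six bonds change in the step. Two of them break, C3-C4 and C7-O6, one on each side of the ester group. The ring opens at both places, and C4 and O6 leave as one fragment. The other four change order: C3-C9 rises to a double bond, C8-C7 rises to a double bond, O6-C4 rises to a double bond, and C9-C8 drops to a single bond.

Two molecules are new. One is carbon dioxide, with C4 now bearing two doubly bonded oxygens. The other is a diene with a methylene end at C3 and another at C7, its two alkene units linked through the single bond C9-C8.

Geometries from B3LYP-D3(BJ)/def2-SVP; on them electronic energies in the gas phase, barriers from the reactant at its lowest located minimum.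

38.4 kcal/mol at B3LYP-D3(BJ)/def2-SVP, 35.6 kcal/mol at B3LYP-D3(BJ)/def2-TZVP: this step's barrier moves by -2.8 kcal/mol between the two.

Among the 476 steps of its class computed alike the median move is -2.9 kcal/mol; between -3.5 kcal/mol and -2.3 kcal/mol lie eight of ten: this step lies inside that span.

In eight of ten or more of these steps the class's median, added to the barrier at B3LYP-D3(BJ)/def2-SVP, gave the barrier at B3LYP-D3(BJ)/def2-TZVP to within 0.6 kcal/mol: on a next step of the class computed alike allow for that much.

Held against this step: the sum, 35.5 kcal/mol, lies 0.1 kcal/mol from the barrier at B3LYP-D3(BJ)/def2-TZVP, 35.6 kcal/mol: inside the allowance. On the same geometries the more reliable ωB97M-V/def2-TZVP gives this step a barrier of 44.4 kcal/mol.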